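`c1coc(-c2ncc(-c3cn([CH2:5][C@@H:7]4[CH2:3][CH2:4][CH2:8][N:2]([C:9](C5CC5)=[O:1])[CH2:6]4)nn3)cn2)c1`

The part that moves is the saturated ring C8-C4-C3-C7-C6-N2, a piperidine within the molecule `c1coc(-c2ncc(-c3cn([CH2:5][C@@H:7]4[CH2:3][CH2:4][CH2:8][N:2]([C:9](C5CC5)=[O:1])[CH2:6]4)nn3)cn2)c1`. No bond forms or breaks: this is a piperidine ring passing out of its chair. The remaining rings of the drawing stand apart from this motion: a furan is joined to a pyrimidine, and the pyrimidine is joined in turn to a triazole. The triazole reaches the piperidine through a ring nitrogen and the methylene C5, which hangs from C7 as the sole branch on the carbon side of the ring. At the other side, N2 carries the carbonyl carbon C9, with O1 double-bonded to it and a cyclopropyl group as its remaining partner, and this makes N2 the nitrogen of an amide. C3, C4 and C8 are bare methylene groups, and C6 is the methylene that links N2 to C7.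

Behind energies and coordinates stands the neural network potential OrbMol v2. The drawing leaves several matters open. Where does the arm on C7 stand at the start, and what shape does the ring reach at the far minimum? How deep does the pucker run along the path? Does N2 keep its bonds in a plane while its neighbours C6 and C8 move, and does the amide turn about C9-N2 in the transition state? And what does the passage cost in energy?

The potential imitates ωB97M-V/def2-TZVPD. C5 on C7 is equatorial in the starting chair. From the chair the ring moves to a twist-boat. The total pucker of the ring moves from 0.56 Å through 0.60 Å at the saddle to 0.76 Å. Attention then passes from the ring carbons to the amide end of the ring. At the transition state the total of the bond angles around N2 comes to 360°; it is about 360° in the chair and about 360° in the twist-boat. At the transition state the twist about C9-N2 (zero when flat) comes to about 5°. The carbonyl and the cyclopropyl group ride along on N2 through these changes, while the chain of aromatic rings trails from C5 at the opposite side.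

Barriers count from the starting form, as gas-phase electronic energy. The forward step takes a climb of 6.4 kcal/mol to the saddle point. One initial conformer lies behind the barrier. The profile closes with 4.5 kcal/mol for the reverse step. The second minimum sits 1.9 kcal/mol above the first. This is the first leg of a ring inversion; the way on to the other chair was not computed.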